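`[CH:3]#[N+:1][O-:5].O=C(c1ccco1)[CH:7]=[CH2:6]`

Student: When the nitrile oxide adds to this furyl vinyl ketone, what happens to the bonds on the way to the ring, and where along the way does the energy peak?

Start with the ring of atoms in which the bonds change. It has five members: C3, N1 and O5 come from the dipole `[CH:3]#[N+:1][O-:5]`, and C6 and C7 come from the alkene end of the enone `O=C(c1ccco1)[CH:7]=[CH2:6]`. Read the labels with care. C3 is the carbon end of the dipole and carries one hydrogen. O5 is the oxygen end and carries the formal negative charge, while N1 between them carries the positive one. In the enone, C6 is the terminal methylene carbon, and C7 is the carbon next to the carbonyl group, which in turn bears the furan ring.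

The product `O=C(c1ccco1)[C@H:7]1[CH:3]=[N:1][O:5][CH2:6]1` tells you which ends meet. C3-C7 forms, and O5-C6 forms. As these two bonds close, C3-N1 drops to a double bond and C7-C6 drops to a single bond. The carbonyl group and the furan ring are drawn the same on both sides of the arrow. In the product the acyl group stands on C7, which has become a stereocentre, and C6 is a methylene group bound to O5. In the transition state, the enone's carbonyl group is s-cis to the reacting C7-C6 double bond.

That leaves questions which the drawing cannot settle. How long are the two new bonds at the top of the climb? Has one of them come further than the other there? Where on the path does the top lie, and how high is it?

Two conventions are needed at this point. For the energies, the level is B3LYP-D3(BJ)/def2-SVP in the gas phase and the energies are given in electronic energy, unless something else is named; a barrier is counted from the complex of the two partners. For the bonds, bond orders are Wiberg bond orders in the IAO basis.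

Now walk along the path from the reactant end and stop at the summit, looking at the two gaps that have to close, carbon to carbon and oxygen to carbon. In the calculation, at 37% of the stretch of the path in which the bonds change the electronic energy at B3LYP-D3(BJ)/def2-SVP in the gas phase is 16.8 kcal/mol above the complex of the two partners, with C3-C7 at 2.23 Å (bond order 0.28), O5-C6 at 2.24 Å (0.27). As for the position of that summit, judged by how far the bond changes have come, the transition state is early. On the question of the two new bonds, C3-C7 and O5-C6 are about equally far along at the transition state. On the shape of the whole passage, along the path the bonds change in one stage.

The height of the summit is the barrier, and the optimised structures give a 16.8 kcal/mol barrier in electronic energy above the complex of the two partners at B3LYP-D3(BJ)/def2-SVP in the gas phase. A second energy evaluation on the same geometries yields an 18.5 kcal/mol barrier in electronic energy above the complex of the two partners at ωB97M-V/def2-TZVP//B3LYP-D3(BJ)/def2-SVP in the gas phase.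

Beyond the summit, keep your eye on the same two contacts and on the energy relative to the starting complex. Toward the product end, at 75% of the stretch of the path in which the bonds change the electronic energy at B3LYP-D3(BJ)/def2-SVP in the gas phase is 4.4 kcal/mol below the complex of the two partners, with C3-C7 at 1.75 Å (bond order 0.80), O5-C6 at 1.90 Å (0.68).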